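What does this step do to its atoms, and what can its numbers tell me about a further step of the same class?

Let us start with the groups on the reacting atoms, as drawn in `[N-:4]=[N+:2]=[O:3].COC(OC)/[CH:7]=[CH:8]\C>>COC(OC)[C@H:7]1[N:4]=[N:2][O:3][C@H:8]1C`. In the alkene `COC(OC)/[CH:7]=[CH:8]\C`, C7 carries one hydrogen and a carbon that bears two methoxy groups, while C8 carries one hydrogen and a methyl group. The other reactant, `[N-:4]=[N+:2]=[O:3]`, is a chain of three atoms with N2 in the middle, N4 at one end and O3 at the other; N4 has the formal negative charge and N2 the formal positive charge.

The step drawn here, read from left to right, is a 1,3-dipolar cycloaddition of nitrous oxide to an alkene.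

Now take the product, `COC(OC)[C@H:7]1[N:4]=[N:2][O:3][C@H:8]1C`. It is one neutral molecule with a ring of five atoms, running C7, N4, N2, O3, C8 and back to C7. Two bonds are new on this side: O3-C8 forms at the carbon with the methyl group, and N4-C7 forms at the carbon with the dimethoxy-substituted group. C8-C7 drops to a single bond, and O3-N2 drops to a single bond as well. The one double bond of the ring lies between N2 and N4. C7 and C8 are both drawn as stereocentres in the product.

The geometries come from B3LYP-D3(BJ)/def2-SVP and stay the same at both levels; reaction energies are differences between the separate, relaxed molecules of the two sides; the comparison is of electronic energies in the gas phase. For this step the calculation gives a reaction energy of -10.7 kcal/mol at B3LYP-D3(BJ)/def2-SVP and of -5.9 kcal/mol at B3LYP-D3(BJ)/def2-TZVP: a shift of +4.8 kcal/mol. In this class, with 284 steps counted, shifts run from +3.4 kcal/mol to +4.7 kcal/mol in eight cases of ten, with a median of +4.0 kcal/mol; this step, one of those counted, lies over that span. For a further step of this class, the estimate of the reaction energy at B3LYP-D3(BJ)/def2-TZVP is the value at B3LYP-D3(BJ)/def2-SVP plus 4.0 kcal/mol, allowing 0.7 kcal/mol, as far as that span reaches from the median; such a margin covers the move from one level to the other and says nothing of the error left at the second. Applied to this step, the rule turns -10.7 kcal/mol into -6.7 kcal/mol (plus 4.0 kcal/mol), against -5.9 kcal/mol at B3LYP-D3(BJ)/def2-TZVP; the two values lie 0.8 kcal/mol apart, outside the margin; if the 4.0 kcal/mol is left out, the gap comes to 4.8 kcal/mol.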